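I start with what is drawn. The diene is `CC(=O)O/[CH:8]=[CH:4]/[CH:2]=[CH:6]/C` and the aldehyde is `FC(F)[CH:3]=[O:5]`. C8 is a diene end and carries the acetoxy group through its oxygen. C6 is the other diene end and carries a methyl group. C4 and C2 are the inner carbons. C3 is the carbonyl carbon and carries the difluoromethyl group. O5 is the carbonyl oxygen.

Which bonds must form? Two, and the carbonyl group can meet the diene ends in two ways. One way joins C3 to C8 and O5 to C6, as in `CC(=O)O/[CH:8]=[CH:4]/[CH:2]=[CH:6]/C.FC(F)[CH:3]=[O:5]>>CC(=O)O[C@H:8]1[CH:4]=[CH:2][C@@H:6](C)[O:5][C@@H:3]1C(F)F`. The other joins C3 to C6 and O5 to C8, as in `CC(=O)O/[CH:8]=[CH:4]/[CH:2]=[CH:6]/C.FC(F)[CH:3]=[O:5]>>CC(=O)O[C@H:8]1[CH:4]=[CH:2][C@@H:6](C)[C@@H:3](C(F)F)[O:5]1`. Either way, C4-C2 rises to a double bond, and C3-O5, C8-C4 and C2-C6 each drop to a single bond.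

Each way splits again by name. With C3 joined to C8, I have path 3, endo, and path 4, exo. With C3 joined to C6, I have path 1, endo, and path 2, exo. In all four, the reacting atoms form a ring of six atoms at the transition state.

What would one say from the structures alone? The forecaster reasoned that the acetoxy oxygen would push electron density toward the far end, C6. It reasoned that the electron-poor carbon C3 would seek that end, with O5 closing onto C8. The forecaster thought that a carbon bearing two oxygens would be stabilizing on paths 1 and 2. Paths 3 and 4 were thought to fight the polarization of the diene, so both should sit above paths 1 and 2. The forecaster expected that endo path 1 would lie slightly below exo path 2. It expected that the difluoromethyl group would make attractive contacts with the diene. The forecaster thought that path 3 would set the difluoromethyl group beside the acetoxy group, and that path 4 would be the lower of that pair.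

Here the level is ωB97M-V/def2-TZVP//B3LYP-D3(BJ)/def2-SVP in the gas phase, energies are told in electronic energy and a barrier is measured from the separated molecules, save where something else is named. The blind forecast that the barriers would rise in the order path 1, path 2, path 4 and path 3 does not hold: in rising order of the barrier in electronic energy above the separated molecules at ωB97M-V/def2-TZVP//B3LYP-D3(BJ)/def2-SVP in the gas phase: path 1, 15.2 kcal/mol; path 3, 16.7 kcal/mol, and path 2, 17.2 kcal/mol, about the same; path 4, 18.4 kcal/mol.

I fix on one pair now. Path 1 is favoured over path 3, of the paths computed. In the calculation, the barrier in electronic energy above the separated molecules at ωB97M-V/def2-TZVP//B3LYP-D3(BJ)/def2-SVP in the gas phase of path 1 lies 1.5 kcal/mol below that of path 3. Beside path 2, the barrier in electronic energy above the separated molecules at ωB97M-V/def2-TZVP//B3LYP-D3(BJ)/def2-SVP in the gas phase of path 1 lies 2.0 kcal/mol below that of path 2. And beside path 4, the barrier in electronic energy above the separated molecules at ωB97M-V/def2-TZVP//B3LYP-D3(BJ)/def2-SVP in the gas phase of path 4 lies 3.2 kcal/mol above that of path 1.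

Now I walk to each transition state in turn. I want the bonds that form, and how far each has come. The bond orders are of Wiberg's kind, in the IAO basis, at B3LYP-D3(BJ)/def2-SVP.

I take path 4. It has C8-C3 at 2.08 Å and C6-O5 at 2.05 Å at the transition state of path 4. C8-C3 has made 45% of its change in bond order, and C6-O5 has made 34% of its change in bond order.

I go on to path 1. It has C6-C3 at 2.03 Å and C8-O5 at 2.10 Å at the transition state of path 1. C6-C3 has made 47% of its change in bond order, and C8-O5 has made 27% of its change in bond order. I note this for the pair. C6-C3 is further along than C8-O5 at the transition state of path 1.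

Then path 2. It has C6-C3 at 2.09 Å and C8-O5 at 2.06 Å at the transition state of path 2. C6-C3 has made 45% of its change in bond order, and C8-O5 has made 30% of its change in bond order.

Then path 3. It has C8-C3 at 2.06 Å and C6-O5 at 2.05 Å at the transition state of path 3. C8-C3 has made 45% of its change in bond order, and C6-O5 has made 33% of its change in bond order.

I stand back from the four geometries. The transition state is early in all four paths.

I want a second set of barriers beside the first. Path 4 shows a 12.0 kcal/mol barrier in electronic energy above the separated molecules at B3LYP-D3(BJ)/def2-SVP in the gas phase on path 4. Path 1 shows an 8.9 kcal/mol barrier in electronic energy above the separated molecules at B3LYP-D3(BJ)/def2-SVP in the gas phase on path 1. Path 2 shows a 9.7 kcal/mol barrier in electronic energy above the separated molecules at B3LYP-D3(BJ)/def2-SVP in the gas phase on path 2. Path 3 shows a 9.7 kcal/mol barrier in electronic energy above the separated molecules at B3LYP-D3(BJ)/def2-SVP in the gas phase on path 3.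

I turn to the products. Path 1 gives `CC(=O)O[C@H]1C=C[C@@H](C)[C@@H](C(F)F)O1`, path 2 gives `CC(=O)O[C@@H]1C=C[C@H](C)[C@@H](C(F)F)O1`, path 3 gives `CC(=O)O[C@@H]1C=C[C@H](C)O[C@@H]1C(F)F`, and path 4 gives `CC(=O)O[C@H]1C=C[C@@H](C)O[C@@H]1C(F)F`. In rising order of the reaction energy in electronic energy between the separate, relaxed molecules of the two sides at ωB97M-V/def2-TZVP//B3LYP-D3(BJ)/def2-SVP in the gas phase: path 2, -37.3 kcal/mol; path 1, -35.5 kcal/mol; path 4, -32.6 kcal/mol; path 3, -30.0 kcal/mol.

Does the reaction energy go along with the barrier here?

Among the four paths, in three of the five pairs that differ in both, the lower barrier in electronic energy above the separated molecules at ωB97M-V/def2-TZVP//B3LYP-D3(BJ)/def2-SVP in the gas phase goes with the lower reaction energy between the separate, relaxed molecules of the two sides, in the other two with the higher: the two do not go one way together.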